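`O=[N+]([O-])c1ccc([N:1]=[N+:3]=[N-:9])cc1.O=C1NC(=O)[CH:5]=[CH:2]1`

What sits on the reacting atoms? On the azide chain N1, N3, N9, the atom N1 carries a benzene ring with a nitro group para to it. On the other side, C2 and C5 share a double bond, and each carries a carbonyl group of a five-membered imide ring. The step as drawn is `O=[N+]([O-])c1ccc([N:1]=[N+:3]=[N-:9])cc1.O=C1NC(=O)[CH:5]=[CH:2]1>>O=C1NC(=O)[C@@H:5]2[N:9]=[N:3][N:1](c3ccc([N+](=O)[O-])cc3)[C@H:2]12`. Two bonds form, N1-C2 and N9-C5. C2-C5 drops to a single bond, and N1-N3 drops to a single bond. The step drawn here, read from left to right, is a 1,3-dipolar cycloaddition of an azide to an alkene.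

What should one expect before any number? The forecaster reasoned that the two carbonyl groups pull density from C2 and C5. It reasoned that the alkene would therefore react through the azide's higher occupied orbital. The forecaster judged that the nitro group would blunt that pairing slightly. It expected an alkene that would distort little and an azide that would have to bend at N3. For the reaction energy, the forecaster reasoned that two pi bonds would be traded for two sigma bonds to nitrogen. It expected the step to release energy, and it expected some loss of conjugation across the imide ring to take part of that back.

How high is the saddle point, and high above what? The answer needs a convention: the setting, unless another is named: electronic energy, ωB97M-V/def2-TZVP//B3LYP-D3(BJ)/def2-SVP, the gas phase, with a barrier measured from the separated molecules. Here the calculation finds a 16.4 kcal/mol barrier in electronic energy above the separated molecules at ωB97M-V/def2-TZVP//B3LYP-D3(BJ)/def2-SVP in the gas phase. The blind forecast of 18.0 kcal/mol for the barrier in electronic energy above the separated molecules at ωB97M-V/def2-TZVP//B3LYP-D3(BJ)/def2-SVP in the gas phase turned out 1.6 kcal/mol too high, which counts as a hit.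

Does that figure stay put when the kind of energy changes? Next comes a 17.3 kcal/mol barrier in electronic energy with zero-point energy above the separated molecules at ωB97M-V/def2-TZVP//B3LYP-D3(BJ)/def2-SVP in the gas phase. Enthalpy then gives a 16.9 kcal/mol barrier in enthalpy above the separated molecules at ωB97M-V/def2-TZVP//B3LYP-D3(BJ)/def2-SVP in the gas phase. What about free energy? The harmonic treatment yields a 29.8 kcal/mol barrier in free energy (harmonic, 1 atm) above the separated molecules at ωB97M-V/def2-TZVP//B3LYP-D3(BJ)/def2-SVP in the gas phase. Low modes need care of their own, and the treatment after Grimme yields a 30.8 kcal/mol barrier in free energy (low modes after Grimme, 1 atm) above the separated molecules at ωB97M-V/def2-TZVP//B3LYP-D3(BJ)/def2-SVP in the gas phase. A standard state is the reference pressure or concentration at which a free energy is counted for each dissolved species. At the molar standard state the harmonic treatment comes to a 27.9 kcal/mol barrier in free energy (harmonic, 1 M) above the separated molecules at ωB97M-V/def2-TZVP//B3LYP-D3(BJ)/def2-SVP in the gas phase. The treatment after Grimme at that state comes to a 28.9 kcal/mol barrier in free energy (low modes after Grimme, 1 M) above the separated molecules at ωB97M-V/def2-TZVP//B3LYP-D3(BJ)/def2-SVP in the gas phase.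

Is the separated pair the right zero at all? The partners can also sit as a complex, and from there the calculation has a 20.8 kcal/mol barrier in electronic energy above the complex of the two partners at ωB97M-V/def2-TZVP//B3LYP-D3(BJ)/def2-SVP in the gas phase. Counted from that complex with the low modes after Grimme, the free energy gives a 23.1 kcal/mol barrier in free energy (low modes after Grimme, 1 atm) above the complex of the two partners at ωB97M-V/def2-TZVP//B3LYP-D3(BJ)/def2-SVP in the gas phase.

Where does the step lead? The path has a reaction energy of -24.4 kcal/mol in electronic energy between the minima at the two ends of the path at ωB97M-V/def2-TZVP//B3LYP-D3(BJ)/def2-SVP in the gas phase. It also has a reaction energy of -20.8 kcal/mol in electronic energy between the minima at the two ends of the path at B3LYP-D3(BJ)/def2-SVP in the gas phase. The two sides show a reaction energy of -28.8 kcal/mol in electronic energy between the separate, relaxed molecules of the two sides at ωB97M-V/def2-TZVP//B3LYP-D3(BJ)/def2-SVP in the gas phase. The blind forecast of -24.0 kcal/mol for the reaction energy in electronic energy between the separate, relaxed molecules of the two sides at ωB97M-V/def2-TZVP//B3LYP-D3(BJ)/def2-SVP in the gas phase turned out 4.8 kcal/mol too high.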